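Let us put the step on the board: `Clc1ccc([CH:5]=[N+:8]=[N-:9])cc1.c1cc([C:1]#[CH:3])ccn1>>Clc1ccc([C@@H:5]2[N:8]=[N:9][C:1](c3ccncc3)=[CH:3]2)cc1`. On the left stands C5, which carries one hydrogen and a chlorophenyl ring, with the chlorine across that ring from C5. C5 is bonded to N8, N8 is bonded to the terminal N9, and the two formal charges sit on those nitrogens. On the right stands an alkyne. C3 is its terminal carbon and keeps a hydrogen, while C1 carries a pyridine ring, joined at the ring position opposite the ring nitrogen.

Now we read across the arrow. C5-C3 and N9-C1 are new bonds, and a ring of five atoms closes: C5, N8, N9, C1 and C3. C5-N8 drops to a single bond, and the product has a double bond between C1 and C3. As drawn, from left to right, this step is a 1,3-dipolar cycloaddition of a diazo compound to an alkyne.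

So what do we want to know? How high is the saddle point between these two ends? From which starting point do we count it? And how far does the number move when we keep the geometries and change the level?

We begin by fixing the convention: unless something else is named, an energy here is an electronic energy at ωB97M-V/def2-TZVP on geometries from B3LYP-D3(BJ)/def2-SVP in the gas phase and a barrier is counted from the separated molecules. This saddle point carries a barrier of 15.2 kcal/mol above the separated molecules, in electronic energy at ωB97M-V/def2-TZVP//B3LYP-D3(BJ)/def2-SVP in the gas phase.

Now for the starting point of the count. The two partners also form a complex, and that minimum at the reactant end of the path is a zero of its own. The same saddle point also has a barrier of 18.9 kcal/mol above the complex of the two partners, in electronic energy at ωB97M-V/def2-TZVP//B3LYP-D3(BJ)/def2-SVP in the gas phase. Both numbers belong to one structure.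

We can put the same question at the level that supplied the geometries. Counted from the complex of the two partners the barrier in electronic energy at B3LYP-D3(BJ)/def2-SVP in the gas phase is 5.5 kcal/mol higher than counted from the separated molecules. The depth of the complex is no sharp number here: in a double-zeta basis close partners borrow each other's basis functions, and that lowers both the complex and the transition state by a few kcal/mol against the separated molecules.

Let us turn to the level of theory, holding the geometries still. With the saddle point and the minima on both sides kept as optimised at B3LYP-D3(BJ)/def2-SVP, the barrier in electronic energy above the separated molecules in the gas phase comes to 11.7 kcal/mol at B3LYP-D3(BJ)/def2-SVP, 16.7 kcal/mol at B3LYP/6-31G(d), 12.2 kcal/mol at PBE0-D3(BJ)/def2-TZVP, 15.2 kcal/mol at ωB97X-D/6-311+G(d,p) and 15.2 kcal/mol at ωB97M-V/def2-TZVP. We can now take the values one at a time. In electronic energy in the gas phase, the change from B3LYP-D3(BJ)/def2-SVP to B3LYP/6-31G(d)//B3LYP-D3(BJ)/def2-SVP raises the barrier, counted from the separated molecules, by 5.0 kcal/mol. Next, in electronic energy in the gas phase, the change from B3LYP-D3(BJ)/def2-SVP to PBE0-D3(BJ)/def2-TZVP//B3LYP-D3(BJ)/def2-SVP moves the barrier, counted from the separated molecules, by 0.5 kcal/mol: the two values count as about the same. Finally, in electronic energy in the gas phase, the change from B3LYP-D3(BJ)/def2-SVP to ωB97X-D/6-311+G(d,p)//B3LYP-D3(BJ)/def2-SVP raises the barrier, counted from the separated molecules, by 3.5 kcal/mol.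

Where does the step lead? The step has a reaction energy that comes to -50.1 kcal/mol between the minima at the two ends of the path, in electronic energy at ωB97M-V/def2-TZVP//B3LYP-D3(BJ)/def2-SVP in the gas phase. The path shows a reaction energy that comes to -44.6 kcal/mol between the minima at the two ends of the path, in electronic energy at B3LYP-D3(BJ)/def2-SVP in the gas phase.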